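I look at what is drawn. The first molecule is `CC[C:5](C)=[N+:2]=[N-:6]`. Its carbon C5 carries a methyl group and an ethyl group. C5 is bonded to N2, and N2 is bonded to the terminal N6. N2 bears the formal positive charge and N6 the formal negative one. The second molecule is `COC(=O)CC[C:8]#[CH:7]`. Its triple bond joins C8 and C7. C7 is the terminal carbon and bears one hydrogen. C8 bears the chain: two methylene groups and then a methyl ester.

The reacting ends are C5 and N6 on one side, C8 and C7 on the other. Two new bonds must form, and I see two ways to pair these ends. One way goes like this: `CC[C:5](C)=[N+:2]=[N-:6].COC(=O)CC[C:8]#[CH:7]>>CC[C@:5]1(C)[N:2]=[N:6][CH:7]=[C:8]1CCC(=O)OC`. C5-C8 forms and N6-C7 forms. This is the substituted carbon at carbon path, and its product has the chain-bearing carbon C8 joined to C5. The other way goes like this: `CC[C:5](C)=[N+:2]=[N-:6].COC(=O)CC[C:8]#[CH:7]>>CC[C@@:5]1(C)[N:2]=[N:6][C:8](CCC(=O)OC)=[CH:7]1`. C5-C7 forms and N6-C8 forms. This is the substituted carbon at nitrogen path, and its product has C8 joined to N6.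

Each way closes a ring of five atoms: C5, N2, N6, C7 and C8. In both products C5-N2 drops to a single bond. In both, the triple bond between C8 and C7 has become a double bond. The formal charges on N2 and N6 are gone.

Which pairing should need the smaller barrier? The forecaster reasoned that the filled orbital of the first molecule would meet the empty orbital of the second. It reasoned that the largest coefficient of that filled orbital would sit on C5. It argued that C7 would be the better acceptor of the two alkyne carbons. The forecaster thought that C5 with its two alkyl groups would also bond to bare C7 more readily than to C8. The forecaster judged that the small N6 would bond to C8 easily. The forecaster expected that the substituted carbon at nitrogen path would have the lower barrier.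

Now the energies: unless something else is named, barriers are counted from the separated molecules and given in electronic energy, in the gas phase, at ωB97M-V/def2-TZVP//B3LYP-D3(BJ)/def2-SVP. The blind forecast that the substituted carbon at nitrogen path would have the lower barrier does not hold: the barrier in electronic energy above the separated molecules at ωB97M-V/def2-TZVP//B3LYP-D3(BJ)/def2-SVP in the gas phase on the substituted carbon at nitrogen path, 11.0 kcal/mol, and that on the substituted carbon at carbon path, 11.7 kcal/mol, are about the same.

Next I follow each path to its saddle point and look at the reacting atoms. On both paths they form a ring of five atoms there. Bond orders are Wiberg bond orders in the IAO basis, at B3LYP-D3(BJ)/def2-SVP.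

I take the path that joins C5 to C8. Its optimised structure has lengths of 2.30 Å for C5-C8 and 2.30 Å for N6-C7 at the transition state of the substituted carbon at carbon path.

Now I turn to the path that joins C5 to C7. Its saddle point shows lengths of 2.22 Å for C5-C7 and 2.40 Å for N6-C8 at the transition state of the substituted carbon at nitrogen path.

I come back to the two barriers and put them side by side. The barrier in electronic energy above the separated molecules at ωB97M-V/def2-TZVP//B3LYP-D3(BJ)/def2-SVP in the gas phase of the substituted carbon at carbon path and that of the substituted carbon at nitrogen path lie 0.7 kcal/mol apart, which counts as about the same. The substituted carbon at nitrogen path and the substituted carbon at carbon path lie too close to name a winner.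

Now I compare the two saddle points, one question at a time. How far have the forming bonds come? The mean share of their change in bond order that the two forming bonds have made at the transition state of the substituted carbon at nitrogen path, 25%, and that at the transition state of the substituted carbon at carbon path, 25%, are about the same. How do the two forming bonds keep pace with each other? The synchronicity at the transition state of the substituted carbon at carbon path, 0.91, is larger than that at the transition state of the substituted carbon at nitrogen path, 0.83. Where do the saddle points sit along their paths? The transition state is early in both paths.

Then I go to the far side of each path. Each product is a ring of five atoms. The chain sits on the carbon next to C5 in one and on the carbon next to N6 in the other. The reaction energy in electronic energy between the separate, relaxed molecules of the two sides at ωB97M-V/def2-TZVP//B3LYP-D3(BJ)/def2-SVP in the gas phase on the substituted carbon at nitrogen path, -60.4 kcal/mol, is higher than that on the substituted carbon at carbon path, -61.8 kcal/mol.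

One further pair of barriers stands beside these: the barrier in electronic energy above the separated molecules at B3LYP-D3(BJ)/def2-SVP in the gas phase on the substituted carbon at carbon path, 8.0 kcal/mol, is higher than that on the substituted carbon at nitrogen path, 6.6 kcal/mol.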